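`C[C:7]1([NH2:5])C[N:1]=[N:4][CH2:3][CH2:9]1`

Six atoms carry all the change in this step, and at the saddle point they close up as a ring of six: N1, N4, C3, C9, N5 and C7. The starting material is `C[C:7]1([NH2:5])C[N:1]=[N:4][CH2:3][CH2:9]1`, a six-membered cyclic azo compound in which C7 holds a methyl group and the amino nitrogen N5. The product is `C[C:7]1([CH2:9][NH2:5])C[N:1]1[N:4]=[CH2:3]`, where C7 sits in a three-membered ring with N1.

Reading one drawing against the other shows what has to happen. C3-C9 breaks, which opens the carbon chain of the old ring. C7-N5 breaks as well, so the amino group leaves its quaternary carbon. C9-N5 forms, and the amino group ends up on the methylene carbon C9, which stays attached to C7. C7-N1 forms and makes the small ring. C3-N4 rises to a double bond, leaving C3 as a terminal methylene end on nitrogen, and N4-N1 drops to a single bond. Two bonds break and two bonds form in the same step, and an amino group changes its carbon along the way.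

How high is the climb for such a reshuffle, and how does the answer depend on the level that is asked? The saddle point and the minima on both sides were optimised at B3LYP-D3(BJ)/def2-SVP in the gas phase; the other levels are single points on those geometries. A word on conventions comes next: energies are given in electronic energy at B3LYP-D3(BJ)/def2-SVP in the gas phase, unless something else is named, and a barrier is counted from the minimum at the reactant end of the path.

For the climb itself, with the saddle point and the minima on both sides kept as optimised at B3LYP-D3(BJ)/def2-SVP, the barrier in electronic energy above the minimum at the reactant end of the path in the gas phase comes to 89.5 kcal/mol at B3LYP-D3(BJ)/def2-SVP, 91.9 kcal/mol at M06-2X/def2-TZVP and 94.8 kcal/mol at ωB97M-V/def2-TZVP. What does the product end cost at the geometry's own level? The computed answer is a reaction energy of 22.8 kcal/mol in electronic energy between the minima at the two ends of the path at B3LYP-D3(BJ)/def2-SVP in the gas phase.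

Now the other levels, one by one. As for the shift, in electronic energy in the gas phase, the change from B3LYP-D3(BJ)/def2-SVP to M06-2X/def2-TZVP//B3LYP-D3(BJ)/def2-SVP raises the barrier, counted from the minimum at the reactant end of the path, by 2.5 kcal/mol. For the two ends of the path the same level yields a reaction energy of 22.3 kcal/mol in electronic energy between the minima at the two ends of the path at M06-2X/def2-TZVP//B3LYP-D3(BJ)/def2-SVP in the gas phase. Turning to the remaining level, in electronic energy in the gas phase, the change from B3LYP-D3(BJ)/def2-SVP to ωB97M-V/def2-TZVP//B3LYP-D3(BJ)/def2-SVP raises the barrier, counted from the minimum at the reactant end of the path, by 5.3 kcal/mol. Its figure for the two ends is a reaction energy of 26.2 kcal/mol in electronic energy between the minima at the two ends of the path at ωB97M-V/def2-TZVP//B3LYP-D3(BJ)/def2-SVP in the gas phase.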